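`Cl[C@H:5]1[CH2:8][C@H:10]2[CH:2]=[CH:6][C@@H:1]1[CH:4]=[CH:11]2>>Cl[CH:5]=[CH2:8].[cH:10]1[cH:2][cH:6][cH:1][cH:4][cH:11]1`

`O=C(C(F)(F)F)[C@@H:5]1[CH2:8][C@@H:10]2[CH:2]=[CH:6][C@H:1]1[CH:4]=[CH:11]2>>O=C(C(F)(F)F)[CH:5]=[CH2:8].[cH:10]1[cH:2][cH:6][cH:1][cH:4][cH:11]1`

The two reactions drawn here belong to one class: read from left to right, each is a retro-Diels-Alder loss of an alkene from a bicyclooctadiene to an arene.

The single change between the two structures is the group on C5: a chlorine atom in the chloro member, a trifluoroacetyl group in the trifluoroacetyl member. The rest of the skeleton is drawn alike in both. Each reactant is a bicyclooctadiene. Its bridgehead carbons, C1 and C10, are joined by three two-carbon bridges: C5 and C8 make up the saturated one, with C8 a methylene, while C2 and C6 make up one alkene bridge and C4 and C11 the other. C5 is bonded to C1, and C8 to C10. In both members the same two bonds break, C10-C8 and C1-C5, and the drawing has no new bond between separate atoms. C5-C8 rises to a double bond. The changed group stands directly on a reacting atom: C5 is one end of a breaking bond, and the group stays on it. The trifluoroacetyl group is joined to C5 through its carbonyl carbon, which also carries the oxygen and a trifluoromethyl group. C10, C2, C6, C1, C4 and C11 leave as the ring of benzene, the product common to both members. The second product is the alkene of C5 and C8: chloroethene from the chloro member, and from the trifluoroacetyl member the vinyl ketone with the trifluoroacetyl group on C5.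

The kind of energy and the level stay the same throughout: electronic energy, at B3LYP-D3(BJ)/def2-SVP; for either member a barrier is the height above the reactant at its lowest located minimum; no structure is optimised anew in the solvent model: the geometries are the gas-phase ones; at 1.0 kcal/mol or less a gap counts as too close to call.

In the gas phase the barrier is 30.7 kcal/mol for the chloro member and 18.2 kcal/mol for the trifluoroacetyl member: the two lie 12.5 kcal/mol apart, and the trifluoroacetyl member has the lower barrier.

The barriers in a conductor-like polarizable continuum model of acetonitrile are 30.7 kcal/mol for the chloro member and 16.2 kcal/mol for the trifluoroacetyl member; the gap is 14.5 kcal/mol, and the lower barrier is the trifluoroacetyl member's.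

The change from the gas phase to the conductor-like model of acetonitrile moves the chloro member's barrier by 0.0 kcal/mol and the trifluoroacetyl member's by -2.0 kcal/mol; the trifluoroacetyl member's barrier less the chloro member's makes a gap of -12.5 kcal/mol before the change and of -14.5 kcal/mol after, a move of 2.0 kcal/mol.

Among 130 counted pairs that 110 reactions of the class form, a single barrier moves by a median of 0.6 kcal/mol, the gap of a pair by a median of 0.3 kcal/mol, signs left aside; eight of ten gaps stay within 0.8 kcal/mol; the order that is called in the gas phase, in 61 pairs, stands in the conductor-like model of acetonitrile in 59, is turned round in none and is too close to call in 2; this pair is among those counted.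

For a further pair of this class, take the gap in the gas phase as the estimate of the gap in the conductor-like model of acetonitrile, usually to within 0.8 kcal/mol; the barriers themselves move at least twice as far: 0.6 kcal/mol in the median against 0.3 kcal/mol; how true the continuum model is lies outside these numbers.

Here the gap moves by 2.0 kcal/mol, which is beyond the allowance of 0.8 kcal/mol; and the order stands: the lower barrier is the trifluoroacetyl member's in the gas phase and in the conductor-like model of acetonitrile.

How often such an estimate holds was counted on some computed cases of the class; for further cases it may hold less often.

Outside that comparison, on the same geometries, the more reliable ωB97M-V/def2-TZVP gives gas-phase barriers of 37.6 kcal/mol for the chloro member and 26.8 kcal/mol for the trifluoroacetyl member.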